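Notes to self on the loss of carbon dioxide from `[H]/N=C(/C)OC=O`, labelled `[H]/N=[C:8](/C)[O:9][CH:1]=O`.

Start with what sits where. C8 is the imine carbon: it carries a methyl group, a double bond to a nitrogen that bears one hydrogen, and the single bond to O9. O9 is the bridge between the two parts of the molecule. On its other side stands C1, the formyl carbon, with a double bond to the carbonyl oxygen and with H1 as its only hydrogen. The chain from C8 over O9 and C1 ends at H1.

The products are `[H]/N=[CH:8]/C` and `O=[C:1]=[O:9]`. To get there, H1 has to move from C1 to C8. C1-H1 breaks, C8-O9 breaks, and C8-H1 forms. O9 stays with C1, and O9-C1 rises to a double bond, drawn single in the reactant and double in the carbon dioxide. At the saddle point the reacting atoms C8, O9, C1 and H1 form a ring of four atoms.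

The saddle point and the minima on both sides of it were optimised at B3LYP-D3(BJ)/def2-SVP. Every other level is a single point on those structures.

Open questions for these notes. How high is the climb at the level of the geometries? What do the other two levels give for the same structures? By how much does each differ from the geometry's own level, and in which direction?

Convention before any energy: energies are given in electronic energy at B3LYP-D3(BJ)/def2-SVP in the gas phase, unless something else is named, and a barrier is counted from the minimum at the reactant end of the path.

Barriers, with the two levels of the shared functional name and basis set ahead of the remaining one: keeping the structures of the saddle point and of the minima on both sides as B3LYP-D3(BJ)/def2-SVP gave them, the barrier in electronic energy above the minimum at the reactant end of the path in the gas phase is 54.4 kcal/mol at B3LYP-D3(BJ)/def2-SVP, 55.0 kcal/mol at B3LYP/def2-SVP and 59.7 kcal/mol at ωB97M-V/def2-TZVP.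

Reaction energies get their own paragraph. For the geometry's own level the calculation finds a -17.5 kcal/mol reaction energy in electronic energy between the minima at the two ends of the path at B3LYP-D3(BJ)/def2-SVP in the gas phase. The single point next in line comes out with a -18.3 kcal/mol reaction energy in electronic energy between the minima at the two ends of the path at B3LYP/def2-SVP//B3LYP-D3(BJ)/def2-SVP in the gas phase. The remaining single point yields a -17.5 kcal/mol reaction energy in electronic energy between the minima at the two ends of the path at ωB97M-V/def2-TZVP//B3LYP-D3(BJ)/def2-SVP in the gas phase.

Now the shifts, same order of levels. For this saddle point, going from B3LYP-D3(BJ)/def2-SVP to B3LYP/def2-SVP//B3LYP-D3(BJ)/def2-SVP, in electronic energy in the gas phase, moves the barrier, counted from the minimum at the reactant end of the path, by 0.6 kcal/mol, which counts as about the same. For the other single point, going from B3LYP-D3(BJ)/def2-SVP to ωB97M-V/def2-TZVP//B3LYP-D3(BJ)/def2-SVP, in electronic energy in the gas phase, raises the barrier, counted from the minimum at the reactant end of the path, by 5.3 kcal/mol.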